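The forecaster's first thought on seeing the structures was to ask what moves. What has to be read is the drawing itself: `C[C:9](=[O:4])[CH2:7][B:6](c1cccnc1)c1cccnc1>>C[C:9]([O:4][B:6](c1cccnc1)c1cccnc1)=[CH2:7]`. As drawn, from left to right, this step is a 1,3-shift of boron from carbon to oxygen in an alpha-boryl ketone. The labels settle what changes. B6 is bonded to C7 on the left and to O4 on the right, so B6-O4 forms and B6-C7 breaks. C9-O4 drops to a single bond, and C7-C9 rises to a double bond. The two pyridyl rings stay on B6 and the methyl group stays on C9.

What could be said from this alone? The forecaster reasoned that the lone pair of the carbonyl oxygen would begin to donate into the empty orbital of the three-coordinate boron. It reasoned that this should start while the boron-carbon bond was still short. The forecaster expected the two pyridyl rings to withdraw electron density through their ring nitrogens, and that should raise the Lewis acidity of B6 and lower the barrier somewhat. A figure for the barrier was guessed from these considerations. The forecaster judged that the boron-carbon bond should be stretched beyond its normal length at the transition state and should remain unsevered. It expected the boron-oxygen bond to be substantially formed there, at a length between the nonbonded separation of the reactant and the short bond of the product. The forecaster concluded that both partial bonds would be developed to a like degree, and that the transition state should be central.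

Each of these claims needs its own test. Energies come before geometry, and they need a stated convention: the level is ωB97M-V/def2-TZVP//B3LYP-D3(BJ)/def2-SVP in the gas phase and the energies are given in electronic energy with zero-point energy, unless something else is named; a barrier is counted from the reactant at its lowest located minimum. What separates the two sides in energy? The calculation finds a reaction energy of -13.9 kcal/mol in electronic energy with zero-point energy between the separate, relaxed molecules of the two sides at ωB97M-V/def2-TZVP//B3LYP-D3(BJ)/def2-SVP in the gas phase. And how high is the climb between them? With the saddle point and the minima on both sides kept as optimised at B3LYP-D3(BJ)/def2-SVP, the barrier in electronic energy with zero-point energy above the reactant at its lowest located minimum in the gas phase comes to 10.3 kcal/mol at B3LYP-D3(BJ)/def2-SVP, 7.2 kcal/mol at M06-2X/6-31G(d), 6.7 kcal/mol at PBE0-D3(BJ)/def2-SVP, 8.0 kcal/mol at PBE0-D3(BJ)/def2-TZVP and 7.7 kcal/mol at ωB97M-V/def2-TZVP. The blind forecast of 12.0 kcal/mol for the barrier in electronic energy with zero-point energy above the reactant at its lowest located minimum at ωB97M-V/def2-TZVP//B3LYP-D3(BJ)/def2-SVP in the gas phase came out 4.3 kcal/mol too high.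

Next comes the geometry, one bond at a time. How long is the breaking bond at the saddle point? B6-C7 starts from a B6-C7 distance of 1.59 Å at the reactant end of the path, and the optimised structure has a B6-C7 distance of 1.87 Å at the transition state. The forecast of 1.95 Å for B6-C7 came out 0.08 Å too long, which counts as a hit. What of the forming bond? The computed path has a B6-O4 distance of 1.56 Å, on the way to a B6-O4 distance of 1.37 Å at the product end of the path. On the boron-oxygen distance, the blind forecast of 1.75 Å for B6-O4 at the transition state came out 0.19 Å too long.

Distances alone give no measure of how far each bond has come, so bond orders have to be brought in, and the bond orders are of Wiberg's kind, in the IAO basis and the charges are IAO charges, at B3LYP-D3(BJ)/def2-SVP. The saddle point carries a B6-O4 bond order of 0.74 at the transition state and a B6-C7 bond order of 0.57. The two remaining bonds of the reacting atoms stand at a C7-C9 bond order of 1.31 and a C9-O4 bond order of 1.32. How far does that put each changing bond along its course? B6-O4 has covered 61% of the way to its product bond order, and B6-C7 has covered 42% of the way to its product bond order. The two forming and breaking bonds have made 51% of their change in bond order on average. As to the look of the saddle point, the blind forecast that the transition state would be central holds: this is a central transition state.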